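In `C[C:2]1([C:7]#N)[O:6][CH:3]1[N:8]=[C:5]=N>>[H]/N=[C:5]([C:7]#N)\[N:8]=[CH:3]/[C:2](C)=[O:6]` the reactant has a three-membered ring of C2, C3 and O6. C2 carries a methyl group and, through C7, the cyano group. C3 carries a hydrogen and N8. Double bonds join N8 to C5 and C5 to a terminal nitrogen.

What must change between the two drawings? C5-C7 forms as a new bond and C2-C7 breaks, so the cyano group stands on C5 in the product. C3-O6 breaks, and the three-membered ring opens. C2-O6 rises to a double bond, C3-N8 rises to a double bond, and C5-N8 drops to a single bond.

Where do the geometries come from? The saddle point and the minima on both sides were optimised at B3LYP-D3(BJ)/def2-SVP. At the saddle point the reacting atoms form a ring of six atoms. Every other level here is a single point on those geometries.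

How high is the barrier at the geometry's own level? The level is B3LYP-D3(BJ)/def2-SVP in the gas phase and the energies are given in electronic energy, unless something else is named; a barrier is counted from the minimum at the reactant end of the path. The calculation finds a barrier in electronic energy above the minimum at the reactant end of the path at B3LYP-D3(BJ)/def2-SVP in the gas phase that comes to 51.0 kcal/mol.

What do the single points give for the same saddle point? The first carries a barrier in electronic energy above the minimum at the reactant end of the path at B3LYP/def2-SVP//B3LYP-D3(BJ)/def2-SVP in the gas phase that comes to 52.6 kcal/mol. The second carries a barrier in electronic energy above the minimum at the reactant end of the path at M06-2X/def2-TZVP//B3LYP-D3(BJ)/def2-SVP in the gas phase that comes to 62.3 kcal/mol.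

And how does the product stand against the reactant? The geometry's own level yields a reaction energy of -11.3 kcal/mol in electronic energy between the minima at the two ends of the path at B3LYP-D3(BJ)/def2-SVP in the gas phase. The first single point yields a reaction energy of -10.6 kcal/mol in electronic energy between the minima at the two ends of the path at B3LYP/def2-SVP//B3LYP-D3(BJ)/def2-SVP in the gas phase. The second yields a reaction energy of -4.3 kcal/mol in electronic energy between the minima at the two ends of the path at M06-2X/def2-TZVP//B3LYP-D3(BJ)/def2-SVP in the gas phase.

What separates each barrier from the one at the geometry's own level? For the first single point, going from B3LYP-D3(BJ)/def2-SVP to B3LYP/def2-SVP//B3LYP-D3(BJ)/def2-SVP, in electronic energy in the gas phase, raises the barrier, counted from the minimum at the reactant end of the path, by 1.6 kcal/mol. For the second, going from B3LYP-D3(BJ)/def2-SVP to M06-2X/def2-TZVP//B3LYP-D3(BJ)/def2-SVP, in electronic energy in the gas phase, raises the barrier, counted from the minimum at the reactant end of the path, by 11.3 kcal/mol.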